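`CC[C@@:8]1(c2ccco2)[CH2:2][C:5](=O)[O:9]1`

You asked: what does it do to the barrier of this ring fragmentation if the group on C8 is a 2-furyl ring in place of a 3,5-difluorophenyl ring?

Let us begin with the drawing of the 2-furyl member: `CC[C@@:8]1(c2ccco2)[CH2:2][C:5](=O)[O:9]1>>CC[C:8](c1ccco1)=[CH2:2].O=[C:5]=[O:9]`. The reactant, `CC[C@@:8]1(c2ccco2)[CH2:2][C:5](=O)[O:9]1`, is a four-membered ring with a carbonyl group in it. Walk around that ring by its labels: C8 carries an ethyl group and the 2-furyl ring, C2 is a plain methylene, C5 is the carbonyl carbon, and O9 links C5 back to C8. Reading across the arrow, C2-C5 breaks and C8-O9 breaks, so carbon dioxide leaves and an alkene remains. C2-C8 rises to a double bond, and O9-C5 rises to a double bond. The other member, `CC[C@@:8]1(c2cc(F)cc(F)c2)[CH2:2][C:5](=O)[O:9]1`, has the same ring and the same ethyl group. There a 3,5-difluorophenyl ring stands on C8 in place of the 2-furyl ring. The changed group thus sits directly on a reacting atom, one that gives up O9 and takes on a double bond to C2.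

A forecaster argued from the structures before any calculation. The forecaster expected C8-O9 to stretch ahead of C2-C5. That should leave partial positive charge on C8. The forecaster reasoned that the barrier would answer to how well the group on C8 supports that charge. It reasoned that a 2-furyl ring would spread the charge into the ring very effectively. It judged that the two fluorine atoms would make the 3,5-difluorophenyl ring a clearly worse donor. The forecaster expected the 2-furyl member to have the lower barrier, and it guessed a size for the gap.

What follows is electronic energy at ωB97M-V/def2-TZVP on geometries from B3LYP-D3(BJ)/def2-SVP in the gas phase wherever nothing else is named, with each barrier counted from the reactant at its lowest located minimum. The blind forecast that the 2-furyl member would have the lower barrier holds: the barrier in electronic energy above the reactant at its lowest located minimum at ωB97M-V/def2-TZVP//B3LYP-D3(BJ)/def2-SVP in the gas phase for the 3,5-difluorophenyl member, 40.2 kcal/mol, is higher than that for the 2-furyl member, 33.3 kcal/mol. As to the size of the gap, the blind forecast of 3.0 kcal/mol for the gap by which the 2-furyl member would lie below the other, both barriers taken in electronic energy above the reactant at its lowest located minimum at ωB97M-V/def2-TZVP//B3LYP-D3(BJ)/def2-SVP in the gas phase, came out 3.9 kcal/mol too small. In the calculation, the barrier in electronic energy above the reactant at its lowest located minimum at ωB97M-V/def2-TZVP//B3LYP-D3(BJ)/def2-SVP in the gas phase of the 2-furyl member lies 6.9 kcal/mol below that of the 3,5-difluorophenyl member.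

Now look inside each transition state. Charges are IAO charges and bond orders are Wiberg bond orders in the IAO basis, at B3LYP-D3(BJ)/def2-SVP. The group stands on C8. The bond to ask about next is C8-O9. At the transition state of the 2-furyl member, C2-C5 is less advanced than C8-O9, and at the transition state of the 3,5-difluorophenyl member, C8-O9 is further along than C2-C5. How evenly do the two breaking bonds move? The synchronicity at the transition state of the 2-furyl member, 0.47, is smaller than that at the transition state of the 3,5-difluorophenyl member, 0.59. On C8 itself, the charge on C8 at the transition state of the 2-furyl member, 0.20 e, is more negative than that at the transition state of the 3,5-difluorophenyl member, 0.24 e. The two members are about the same in the mean share of their change in bond order that the two breaking bonds have made, the charge on C2, the charge on O9 and the charge on C5, all at the transition state. The transition state is central in both members.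

At the end of the step, with the alkene and carbon dioxide apart, the reaction energy in electronic energy between the separate, relaxed molecules of the two sides at ωB97M-V/def2-TZVP//B3LYP-D3(BJ)/def2-SVP in the gas phase for the 2-furyl member, -8.8 kcal/mol, is lower than that for the 3,5-difluorophenyl member, -6.5 kcal/mol. One more pair of barriers belongs here: the barrier in electronic energy above the reactant at its lowest located minimum at B3LYP-D3(BJ)/def2-SVP in the gas phase for the 2-furyl member, 25.3 kcal/mol, is lower than that for the 3,5-difluorophenyl member, 34.0 kcal/mol.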